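A: The step as drawn is `C[CH2:1][C:4](N)([NH2:7])[NH2+:10][O-:5]>>C[CH3:1].[H]/[N:7]=[C:4](\N)[NH:10][OH:5]`. The forecaster judged it a concerted fragmentation.

B: What can be read off the drawing before any reasoning starts?

A: C4 carries C1 of the ethyl group, N7, N10 and a further amino group. N10 bears H10, O5 and the formal positive charge, and O5 bears the formal negative charge. H7 sits on N7. Three bonds break, namely C1-C4, H10-N10 and N7-H7, and two form, namely C1-H10 and O5-H7. C1 leaves with H10 as ethane. In the other product C4-N7 rises to a double bond, and O5 carries the former H7.

B: Where did the forecaster see the cost?

A: The forecaster reasoned that cleaving C1-C4 should put carbanion-like character on a primary carbon. It argued that this carbon would be poorly stabilized. It also expected N10 to hand over H10 in the same motion.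

B: Was anything thought to help?

A: The forecaster thought that the amino groups on C4 would help with positive character developing there. It expected a barrier below that of a plain alkane carbon-carbon cleavage, but such a reorganization of many bonds should still be costly.

B: What shape did it give the saddle point?

A: The forecaster pictured C1-C4 as stretched and C1-H10 as partly made. It expected H10 to lie roughly midway between N10 and C1. It also expected the transfer of H7 to trail the carbon-carbon cleavage slightly, with O5-H7 still longer than a formed bond. The forecaster judged bond making and bond breaking to be comparably advanced, which would make the transition state central.

B: Now the calculation. How high is the climb?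

A: For what comes, energies are given in electronic energy at ωB97M-V/def2-TZVP//B3LYP-D3(BJ)/def2-SVP in the gas phase, unless something else is named, and a barrier is counted from the minimum at the reactant end of the path. The calculation gives a barrier in electronic energy above the minimum at the reactant end of the path at ωB97M-V/def2-TZVP//B3LYP-D3(BJ)/def2-SVP in the gas phase that comes to 72.1 kcal/mol. The blind forecast of 45.0 kcal/mol for the barrier in electronic energy above the minimum at the reactant end of the path at ωB97M-V/def2-TZVP//B3LYP-D3(BJ)/def2-SVP in the gas phase was 27.1 kcal/mol too low.

B: And the energy of the whole step?

A: That comes to a -14.0 kcal/mol reaction energy in electronic energy between the minima at the two ends of the path at ωB97M-V/def2-TZVP//B3LYP-D3(BJ)/def2-SVP in the gas phase.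

B: What motion carries the system over the top?

A: The computed mode has a single imaginary frequency of 1389i cm-1. Of the stretching of the several forming and breaking bonds in the imaginary mode, C1-H10 makes up 68%, and of the stretching of the several forming and breaking bonds in the imaginary mode, H10-N10 makes up 30%.

B: Take the bond that H10 arrives in.

A: The optimised structures have C1-H10 measuring 1.10 Å at the product end of the path and C1-H10 measuring 1.63 Å at the transition state. The forecast of 1.45 Å for C1-H10 was 0.18 Å too short.

B: And the bond that H10 leaves?

A: For that one we have H10-N10 measuring 1.04 Å at the reactant end of the path and H10-N10 measuring 1.16 Å at the transition state. H10 thus lies on the N10 side of the roughly midway position that the forecaster expected.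

B: Now the other hydrogen, on its way to oxygen.

A: Here the path has O5-H7 measuring 0.99 Å at the product end of the path and O5-H7 measuring 1.01 Å at the transition state. The forecast of 1.35 Å for O5-H7 was 0.34 Å too long.

B: What of the bond that H7 gives up, and the carbon-carbon bond?

A: The first shows N7-H7 measuring 1.03 Å at the reactant end of the path and N7-H7 measuring 1.73 Å at the transition state. The second shows C1-C4 measuring 1.54 Å at the reactant end of the path and C1-C4 measuring 2.27 Å at the transition state.

B: How far has each bond come?

A: For this question, the charges are IAO charges and the bond orders are of Wiberg's kind, in the IAO basis, at B3LYP-D3(BJ)/def2-SVP. The bond order of O5-H7 at the transition state, 0.71, is larger than that of C1-H10, 0.24. The bond order of C1-C4 at the transition state, 0.30, is smaller than that of H10-N10, 0.57. The bond order of N7-H7 at the transition state, 0.16, is smaller than that of C1-C4, 0.30.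

B: And as progress along each change?

A: O5-H7 has made 93% of its change in bond order at the transition state, and N7-H7 has made 93% of its change in bond order. C1-C4 has made 69% of its change in bond order. The forecast that the transfer of H7 would trail this cleavage does not hold: the transfer is ahead. H10-N10 has made 34% of its change in bond order, and C1-H10 has made 25% of its change in bond order.

B: Do the two bonds to H7 move as a pair?

A: Along the path O5-H7 and N7-H7 change together. Along the path the bonds change in one stage.

B: And the overall position of the saddle point?

A: The several forming and breaking bonds have made 63% of their change in bond order on average at the transition state. The blind forecast that the transition state would be central does not hold: this is a late transition state.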